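How much of the old bond and how much of the new one are present at the saddle point of this step, and what energy does that structure demand?

The step is drawn as `C(C)CCCCSc1nc(c[n:6]c1)O[C@H]1CN2CC[C@H]1C2.[CH2:5]([Br:2])C=C>>[C@@H]12CCN(C2)C[C@@H]1Oc1nc(c[n+:6](c1)[CH2:5]C=C)SCCCCCC.[Br-:2]`. The step is an SN2 attack on an alkyl halide by a pyridine-type nitrogen.

Consider the substrate. It is built on a six-membered ring with two nitrogens in it. One of them is N6; the other carries no label. The ring carbons on each side of N6 bear hydrogen. The two carbons flanking the unlabelled ring nitrogen bear the substituents: a hexyl chain bound through sulfur and a bicyclic amine bound through oxygen. That amine contains a third nitrogen, which no changing bond touches. The allyl bromide is a chain of three carbons with a terminal double bond. Its C5 is bonded to Br2 and to the vinyl group. In the product, N6 carries the allyl group and a formal positive charge, and bromide stands apart as an anion.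

Two changes separate the sides of the equation: N6-C5 forms and C5-Br2 breaks. Both involve C5, and the vinyl group sits directly next to that carbon. How long are these two bonds at the saddle point? How much bond order does each show there? Which partner gives electrons?

The outer structures supply the reference lengths: a C5-Br2 distance of 1.96 Å at the path's start and an N6-C5 distance of 1.47 Å at the product end. The saddle point shows 1.90 Å for N6-C5 and 2.60 Å for C5-Br2 at the saddle. For the degree of bonding, GFN2-xTB yielded the Wiberg bond orders and the charges. The forming and breaking bonds show an N6-C5 bond order of 0.40 in the transition structure and a C5-Br2 bond order of 0.39.

On the flow of electrons between the partners, the substrate has given up charge at the saddle point, and the allyl bromide has taken up charge at the saddle point.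

That leaves the energy. Geometries and energies were computed with OrbMol v2 (a neural network potential). For what comes next, barriers start from the separate molecules, in gas-phase electronic energy, unless noted. How high is the saddle point? The calculation shows a 28.2 kcal/mol barrier. The path was followed from a single initial conformer. The potential was trained to match ωB97M-V/def2-TZVPD.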